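In `CC/[N:3]=[C:1](\C)[O:6][C:9](=O)c1cccc(Cl)c1>>CC[N:3]([C:1](C)=[O:6])[C:9](=O)c1cccc(Cl)c1` we have to make N3-C9 and break O6-C9. As drawn, from left to right, this step is a Mumm rearrangement. Let us read the board slowly. In the reactant O6 bridges C1 and C9, and C9 is the carbonyl carbon that carries the chlorinated benzene ring. N3 is joined to C1 by a double bond and carries the ethyl group. C1 also bears the methyl group. On the right of the arrow O6 has lost its link to C9, and N3 now holds three carbons: the ethyl carbon, C1 and C9. So the acyl group has moved from oxygen to nitrogen, and the atoms between have to reorganise as well: C1-O6 rises to a double bond and C1-N3 drops to a single bond. We end with two carbonyl groups on one nitrogen.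

We take the saddle point and the minima on both sides as optimised at B3LYP-D3(BJ)/def2-SVP. Every other level we look at today is a single point on those geometries. That leaves us with plain questions. How high is the barrier at the geometry's own level? What does each of the other levels give for this one saddle point? And how far does each of those numbers stand from the one we start with? Before we write any energy we fix our terms: the setting, unless another is named: electronic energy, B3LYP-D3(BJ)/def2-SVP, the gas phase, with a barrier measured from the reactant at its lowest located minimum.

We start at the geometry's own level, where the calculation gives a 20.1 kcal/mol barrier at B3LYP-D3(BJ)/def2-SVP in the gas phase, in electronic energy, above the reactant at its lowest located minimum. Now the basis set changes, and the next single point brings a 20.0 kcal/mol barrier at B3LYP-D3(BJ)/6-31G(d)//B3LYP-D3(BJ)/def2-SVP in the gas phase, in electronic energy, above the reactant at its lowest located minimum. Yet another basis set gives a 20.0 kcal/mol barrier at B3LYP-D3(BJ)/def2-TZVP//B3LYP-D3(BJ)/def2-SVP in the gas phase, in electronic energy, above the reactant at its lowest located minimum. With another functional in place we find an 18.6 kcal/mol barrier at PBE0-D3(BJ)/def2-TZVP//B3LYP-D3(BJ)/def2-SVP in the gas phase, in electronic energy, above the reactant at its lowest located minimum. The remaining single point carries a 19.9 kcal/mol barrier at ωB97X-D/6-311+G(d,p)//B3LYP-D3(BJ)/def2-SVP in the gas phase, in electronic energy, above the reactant at its lowest located minimum.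

Now the other end of the path, the product set against the reactant. At the geometry's own level the calculation has a -15.8 kcal/mol reaction energy at B3LYP-D3(BJ)/def2-SVP in the gas phase, in electronic energy, between the reactant and the product, each at its lowest located minimum. The first basis-set single point brings a -14.5 kcal/mol reaction energy at B3LYP-D3(BJ)/6-31G(d)//B3LYP-D3(BJ)/def2-SVP in the gas phase, in electronic energy, between the reactant and the product, each at its lowest located minimum. The second one gives a -14.3 kcal/mol reaction energy at B3LYP-D3(BJ)/def2-TZVP//B3LYP-D3(BJ)/def2-SVP in the gas phase, in electronic energy, between the reactant and the product, each at its lowest located minimum. With the other functional we find a -14.8 kcal/mol reaction energy at PBE0-D3(BJ)/def2-TZVP//B3LYP-D3(BJ)/def2-SVP in the gas phase, in electronic energy, between the reactant and the product, each at its lowest located minimum. The remaining single point carries a -16.5 kcal/mol reaction energy at ωB97X-D/6-311+G(d,p)//B3LYP-D3(BJ)/def2-SVP in the gas phase, in electronic energy, between the reactant and the product, each at its lowest located minimum.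

Now we set each barrier beside the one at the geometry's own level, in the order we have just taken. We begin with the basis sets: going from B3LYP-D3(BJ)/def2-SVP to B3LYP-D3(BJ)/6-31G(d)//B3LYP-D3(BJ)/def2-SVP, in electronic energy in the gas phase, moves the barrier, counted from the reactant at its lowest located minimum, by 0.1 kcal/mol: the two values count as about the same. Staying with the basis sets, going from B3LYP-D3(BJ)/def2-SVP to B3LYP-D3(BJ)/def2-TZVP//B3LYP-D3(BJ)/def2-SVP, in electronic energy in the gas phase, moves the barrier, counted from the reactant at its lowest located minimum, by 0.1 kcal/mol: the two values count as about the same. Turning to another functional, going from B3LYP-D3(BJ)/def2-SVP to PBE0-D3(BJ)/def2-TZVP//B3LYP-D3(BJ)/def2-SVP, in electronic energy in the gas phase, lowers the barrier, counted from the reactant at its lowest located minimum, by 1.5 kcal/mol. Finally, going from B3LYP-D3(BJ)/def2-SVP to ωB97X-D/6-311+G(d,p)//B3LYP-D3(BJ)/def2-SVP, in electronic energy in the gas phase, moves the barrier, counted from the reactant at its lowest located minimum, by 0.2 kcal/mol: the two values count as about the same.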